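As drawn in `O=[C:3]1[O:11][C@H:5]2[CH:10]=[CH:9][C@:8]1(F)[C:4](c1ccccn1)=[CH:7]2>>O=[C:3]=[O:11].F[c:8]1[cH:9][cH:10][cH:5][cH:7][c:4]1-c1ccccn1`, a fluorine atom sits on C8, and C8 is also joined to the carbonyl carbon C3, to C9 and to C4. Its neighbour C4 bears a pyridyl group, attached through the ring carbon beside the pyridine nitrogen, and is double-bonded to C7. C9 bears one hydrogen and is double-bonded to C10. The other reacting carbon, C5, bears one hydrogen and is joined to the ester oxygen O11, to C7 and to C10, and C7 and C10 each bear one hydrogen. Three chains of two atoms link C8 and C5: one through C3 and O11, which with the carbonyl oxygen forms the ester unit, one through C9 and C10, and one through C4 and C7. The reactant is a neutral molecule with no formal charges. Two bonds break in the reaction, C8-C3 and C5-O11, and the ester unit leaves as carbon dioxide, in which O11-C3 rises to a double bond. C8, C9, C10, C5, C7 and C4 now make up a new benzene ring, with fluorine on C8 and hydrogen on C5. For this reaction's class there is a card (a summary in numbers, counted over reactions of one class), made from 30 reactions that we computed ourselves; as drawn, each is a retro-Diels-Alder loss of carbon dioxide from the bicyclic adduct of a 2-pyrone and an alkyne; without exception they start from the adduct of a 2-pyrone with one group at position 3, and a terminal alkyne; in all they have 16 to 22 non-hydrogen atoms. A barrier counts from the minimum at the reactant end of the path; all energies are electronic, at ωB97M-V/def2-TZVP//B3LYP-D3(BJ)/def2-SVP in the gas phase. The card's barriers have a median of 18.9 kcal/mol; eight of ten lie between 17.3 kcal/mol and 20.0 kcal/mol. For a member left out, the estimate by the others' median lies 0.7 kcal/mol from its calculated barrier on the mean; it comes within two kcal/mol for 97% of the members. Left out in its turn, this reaction is given 18.9 kcal/mol. For this reaction the calculation gives a barrier of 17.1 kcal/mol. That lies under the lower end of the span of the card's middle eight tenths. The estimate stands 1.8 kcal/mol too high, which is larger than the 0.7 kcal/mol that the card errs by on the mean. At the saddle point, for C8-C3 eight of ten of the card's reactions have 1.76 Å to 1.84 Å, the card estimates 1.79 Å, and the calculation gives 1.74 Å; for C5-O11 eight of ten of the card's reactions have 1.86 Å to 1.92 Å, the card estimates 1.90 Å, and the calculation gives 1.91 Å.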